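The step: `[Cu:5]<-1([B:1]2OCCO2)(<-[C:3]2N(C=CN2c2c(C)cccc2C)c2c(cccc2C)C)<-[CH:2](=[CH2:4]1)[C@@H](C#N)OC(C)=O>>[Cu:5]([C@H:2]([CH2:4][B:1]1OCCO1)[C@@H](C#N)OC(C)=O)<-[C:3]1N(c2c(C)cccc2C)C=CN1c1c(C)cccc1C`. Begin at the acetate at the far end of the drawing. Its oxygen sits on a carbon that also carries a nitrile, and that carbon is bonded to C2. C2 and C4 are the alkene, with C4 the bare methylene end, and this pair sits on Cu5. An arrow in the drawing shows a ligand atom that lends electrons to the metal, and neighbouring carbons with arrows are held side-on as one unit. Past the metal, B1 lies in a ring with its oxygens tied by an ethylene bridge. C3 lies between the nitrogens of an unsaturated ring, each nitrogen carrying an aryl ring with methyl groups on both sides of the attachment point. In the starting complex Cu5 carries a dixylyl imidazolylidene carbene and a boryl group. As drawn, the step is an insertion of an alkene into a copper-boron bond that leaves copper on the inner carbon. The acetate, the nitrile and both aryl rings ride along untouched. In the drawing C4-B1 forms while Cu5-B1 and Cu5-C4 break.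

Behind energies and structures stands a neural network potential named OrbMol v2. A second stage followed. OrbMol v2 approximates ωB97M-V/def2-TZVPD, and a small network trained at this level on like steps corrected both geometries and energies. All three points were computed with paired spins, as a singlet.

Now the open questions. Does the other orientation of the alkene enter the picture? The direction of addition was set by the drawing and not found by the calculation, and the direction with Cu5 on C4 is not told here. How far has the metal let go of B1 and C4 by the saddle point? At the start Cu5-B1 is 2.02 Å, at the saddle point 2.05 Å. Cu5-C4 is 1.98 Å at the start, 1.98 Å at the saddle point and 2.91 Å at the end. What happens to the alkene itself? At the transition state C2-C4 is 1.48 Å; it is 1.41 Å at the start and 1.54 Å at the end. Do C2 and the carbene stay on the metal? Cu5-C2 is 2.07 Å at the start, 2.01 Å at the saddle and 1.96 Å at the end, and Cu5-C3 runs from 1.96 Å at the start to 1.90 Å at the saddle point and to 1.92 Å at the end. And the new bond? At the end C4-B1 stands at 1.56 Å. The saddle-point length of C4-B1 is left out, as the method fixes it less well.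

How steep is the climb, and where does the path finish? Barriers count from the starting form, as gas-phase electronic energy. The path crosses the saddle point over an activation barrier of 5.8 kcal/mol. The path was followed from a single starting conformer. The end lies 28.3 kcal/mol below the start, with an activation barrier of 34.1 kcal/mol for the way back. Only this one step of the cycle was calculated.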